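Student: When someone quotes "the barrier" of this cycloaddition, which number do they mean?

Tutor: Start with the drawn structures. The diene is `CC[C:5]1=[CH:4][CH:2]=[CH:1]C1`, a five-membered ring in which C5 carries an ethyl group and C1 carries only a hydrogen. The partner is `O=C[C:8](Br)=[CH2:7]`, in which C8 carries both the bromine and the aldehyde group and C7 is a plain methylene end. C5-C8 forms and C1-C7 forms, giving the bicyclic `CC[C@@:5]12[CH:4]=[CH:2][C@@H:1](C1)[CH2:7][C@:8]2(Br)C=O`. C5-C4, C2-C1 and C8-C7 each drop to a single bond, and C4-C2 rises to a double bond. At the transition state the reacting atoms form a ring of six atoms, and its shape is endo, with the enal s-cis.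

The forecaster reasoned that the orbital match of the two partners should be good. It reasoned that C5-C8 would join two carbons that each become fully substituted, and it expected the ethyl group and the bromine to be pushed toward one another. The forecaster concluded that the barrier should sit above that of an unsubstituted case. For the reaction energy, the forecaster thought that trading pi bonds for sigma bonds should release much energy, and it expected the neighbouring quaternary centres and the lost conjugation of the enal to trim that gain.

Now a convention for the energies: the level is ωB97M-V/def2-TZVP//B3LYP-D3(BJ)/def2-SVP in the gas phase and the energies are given in electronic energy, unless something else is named; a barrier is counted from the separated molecules. In that convention the saddle point has an 8.8 kcal/mol barrier in electronic energy above the separated molecules at ωB97M-V/def2-TZVP//B3LYP-D3(BJ)/def2-SVP in the gas phase. The blind forecast of 18.0 kcal/mol for the barrier in electronic energy above the separated molecules at ωB97M-V/def2-TZVP//B3LYP-D3(BJ)/def2-SVP in the gas phase was 9.2 kcal/mol too high. On the energy of the whole step, the blind forecast of -23.0 kcal/mol for the reaction energy in electronic energy between the separate, relaxed molecules of the two sides at ωB97M-V/def2-TZVP//B3LYP-D3(BJ)/def2-SVP in the gas phase was 7.9 kcal/mol too high.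

From here the same saddle point gets other numbers. With the vibrational ground level included, the calculation gives a 10.7 kcal/mol barrier in electronic energy with zero-point energy above the separated molecules at ωB97M-V/def2-TZVP//B3LYP-D3(BJ)/def2-SVP in the gas phase. The enthalpy of activation is the difference in heat content between the saddle point and the starting molecules, thermal contributions included. For this step it comes out as a 10.1 kcal/mol barrier in enthalpy above the separated molecules at ωB97M-V/def2-TZVP//B3LYP-D3(BJ)/def2-SVP in the gas phase. The next kind is a 24.0 kcal/mol barrier in free energy (harmonic, 1 atm) above the separated molecules at ωB97M-V/def2-TZVP//B3LYP-D3(BJ)/def2-SVP in the gas phase. Treating the soft vibrations differently yields a 24.7 kcal/mol barrier in free energy (low modes after Grimme, 1 atm) above the separated molecules at ωB97M-V/def2-TZVP//B3LYP-D3(BJ)/def2-SVP in the gas phase. Changing the standard state as well leaves a 22.8 kcal/mol barrier in free energy (low modes after Grimme, 1 M) above the separated molecules at ωB97M-V/def2-TZVP//B3LYP-D3(BJ)/def2-SVP in the gas phase.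

Then the method can be varied: on the geometries optimised at B3LYP-D3(BJ)/def2-SVP, the saddle point's and those of the minima on both sides, the barrier in electronic energy above the separated molecules in the gas phase comes to 1.1 kcal/mol at B3LYP-D3(BJ)/def2-SVP, 5.1 kcal/mol at B3LYP-D3(BJ)/def2-TZVP, 8.2 kcal/mol at M06-2X/def2-TZVP, 9.3 kcal/mol at ωB97X-D/def2-TZVP and 8.8 kcal/mol at ωB97M-V/def2-TZVP. Against the geometry's own method, going from B3LYP-D3(BJ)/def2-SVP to ωB97X-D/def2-TZVP//B3LYP-D3(BJ)/def2-SVP, in electronic energy in the gas phase, raises the barrier, counted from the separated molecules, by 8.2 kcal/mol.

Finally the surroundings. For acetonitrile, going from the gas phase to the SMD (solvation model based on density) continuum model of acetonitrile at B3LYP-D3(BJ)/def2-SVP, in electronic energy, raises the barrier, counted from the separated molecules, by 2.1 kcal/mol. For toluene, going from the gas phase to the SMD (solvation model based on density) continuum model of toluene at B3LYP-D3(BJ)/def2-SVP, in electronic energy, raises the barrier, counted from the separated molecules, by 1.7 kcal/mol.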